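What exactly is meant by "the barrier" of this hydrogen shift, when one saddle point can be quoted with several different numbers?

Let us take the step as drawn, `F[CH2:9]/[CH:1]=[CH:5]\[CH:4]=[CH:10]/[CH:2]=[CH2:11]>>F\[CH:9]=[CH:1]/[CH:5]=[CH:4]\[CH:10]=[CH:2]/[CH3:11]`. The fluorine sits on C9, which also carries H9 and is joined to C1. From C1 the chain continues through alternating double and single bonds. C1-C5, C4-C10 and C2-C11 are the three double bonds, and the chain ends in a methylene end at C11. H9 has to travel from one end of the chain to the other: H9-C9 breaks and H9-C11 forms. C9-C1, C5-C4 and C10-C2 each rise to a double bond, while C1-C5, C4-C10 and C2-C11 each drop to a single bond. The fluorine stays on C9, and C11 becomes a methyl group.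

The drawing gives us the bonds, and it is silent on energies. So three questions are open. From which point does the count begin? What happens to the number when the level of theory changes while the geometries stay as they are? And what happens when a continuum solvent is added?

We need a convention before we can quote anything. Unless something else is named, an energy here is an electronic energy at ωB97M-V/def2-TZVP on geometries from B3LYP-D3(BJ)/def2-SVP in the gas phase, and a barrier is counted from the reactant at its lowest located minimum. For this hydrogen shift, the calculation gives a barrier of 27.0 kcal/mol in electronic energy above the reactant at its lowest located minimum at ωB97M-V/def2-TZVP//B3LYP-D3(BJ)/def2-SVP in the gas phase.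

Now the starting point. The path leading away from the saddle point ends in a minimum on the reactant side, and that minimum is a starting point of its own. The same saddle point also carries a barrier of 20.8 kcal/mol in electronic energy above the minimum at the reactant end of the path at ωB97M-V/def2-TZVP//B3LYP-D3(BJ)/def2-SVP in the gas phase.

Next comes the level of theory. Here the geometries stay fixed and only the method of the energy changes. Keeping the structures of the saddle point and of the minima on both sides as B3LYP-D3(BJ)/def2-SVP gave them, the barrier in electronic energy above the reactant at its lowest located minimum in the gas phase is 21.0 kcal/mol at B3LYP-D3(BJ)/def2-SVP, 25.3 kcal/mol at B3LYP/6-31G(d), 22.4 kcal/mol at B3LYP-D3(BJ)/6-31G(d), 21.2 kcal/mol at PBE0-D3(BJ)/def2-TZVP and 27.0 kcal/mol at ωB97M-V/def2-TZVP.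

Each of these can also be set against the level that supplied the geometries. In the first comparison, in electronic energy in the gas phase, the change from B3LYP-D3(BJ)/def2-SVP to B3LYP/6-31G(d)//B3LYP-D3(BJ)/def2-SVP raises the barrier, counted from the reactant at its lowest located minimum, by 4.3 kcal/mol. In the second, in electronic energy in the gas phase, the change from B3LYP-D3(BJ)/def2-SVP to B3LYP-D3(BJ)/6-31G(d)//B3LYP-D3(BJ)/def2-SVP raises the barrier, counted from the reactant at its lowest located minimum, by 1.4 kcal/mol. In the third, in electronic energy in the gas phase, the change from B3LYP-D3(BJ)/def2-SVP to PBE0-D3(BJ)/def2-TZVP//B3LYP-D3(BJ)/def2-SVP moves the barrier, counted from the reactant at its lowest located minimum, by 0.3 kcal/mol, which counts as about the same.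

The medium comes last, and the calculation has four continuum models for it, two for each of two solvents. Going from the gas phase to a conductor-like polarizable continuum model of acetonitrile at B3LYP-D3(BJ)/def2-SVP, in electronic energy, moves the barrier, counted from the reactant at its lowest located minimum, by 0.5 kcal/mol, which counts as about the same, and going from the gas phase to the SMD (solvation model based on density) continuum model of acetonitrile at B3LYP-D3(BJ)/def2-SVP, in electronic energy, moves the barrier, counted from the reactant at its lowest located minimum, by 0.2 kcal/mol, which counts as about the same. For the other solvent, going from the gas phase to a conductor-like polarizable continuum model of toluene at B3LYP-D3(BJ)/def2-SVP, in electronic energy, moves the barrier, counted from the reactant at its lowest located minimum, by 0.3 kcal/mol, which counts as about the same, and going from the gas phase to the SMD (solvation model based on density) continuum model of toluene at B3LYP-D3(BJ)/def2-SVP, in electronic energy, moves the barrier, counted from the reactant at its lowest located minimum, by 0.1 kcal/mol, which counts as about the same.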